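`Cl[C:6]#[N+:8][O-:2].FC(F)(F)[C:7](c1ccco1)=[O:1]`

Notes to self, for later. Start with the ring: at the saddle point of this step the reacting atoms C6, N8, O2, C7 and O1 form a ring of five atoms. The step as drawn:

`Cl[C:6]#[N+:8][O-:2].FC(F)(F)[C:7](c1ccco1)=[O:1]>>FC(F)(F)[C@:7]1(c2ccco2)[O:2][N:8]=[C:6](Cl)[O:1]1`

As drawn, from left to right, this step is a 1,3-dipolar cycloaddition of a nitrile oxide to a carbonyl group.

Reading the left side, one molecule has chlorine on C6, a triple bond between C6 and N8, and O2 on N8, with formal plus on N8 and formal minus on O2. The other molecule has a carbonyl group, C7 double-bonded to O1, and C7 also carries a trifluoromethyl group and a furan ring. The two new bonds are C6-O1 and O2-C7. O1-C7 drops to a single bond. C6-N8 is drawn triple on the left and double on the right. On the right, C7 is joined to both O1 and O2, C6 keeps its chlorine, and neither N8 nor O2 has a formal charge.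

The saddle point and the minima on both sides were optimised at B3LYP-D3(BJ)/def2-SVP, and each other level here is a single point on those geometries. Two questions for these notes: how high is the barrier at each level, and what is the reaction energy at each?

The level is B3LYP-D3(BJ)/def2-SVP in the gas phase, the energies are given in electronic energy and a barrier is counted from the separated molecules, unless something else is named. The starting value for this step is a 6.0 kcal/mol barrier above the separated molecules, in electronic energy at B3LYP-D3(BJ)/def2-SVP in the gas phase. With the basis set changed, the same geometries give a 9.3 kcal/mol barrier above the separated molecules, in electronic energy at B3LYP-D3(BJ)/def2-TZVP//B3LYP-D3(BJ)/def2-SVP in the gas phase. With the functional changed and the basis set kept, the calculation has a 6.6 kcal/mol barrier above the separated molecules, in electronic energy at PBE0-D3(BJ)/def2-SVP//B3LYP-D3(BJ)/def2-SVP in the gas phase. Two further levels differ from the geometry's own in both functional and basis set. One of them yields a 10.1 kcal/mol barrier above the separated molecules, in electronic energy at M06-2X/6-311+G(d,p)//B3LYP-D3(BJ)/def2-SVP in the gas phase. The other yields a 13.5 kcal/mol barrier above the separated molecules, in electronic energy at ωB97X-D/def2-TZVP//B3LYP-D3(BJ)/def2-SVP in the gas phase.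

Now the reaction energies, in the same order of levels. The geometry's own level has a reaction energy of -34.7 kcal/mol between the separate, relaxed molecules of the two sides, in electronic energy at B3LYP-D3(BJ)/def2-SVP in the gas phase. The changed basis set comes with a reaction energy of -30.3 kcal/mol between the separate, relaxed molecules of the two sides, in electronic energy at B3LYP-D3(BJ)/def2-TZVP//B3LYP-D3(BJ)/def2-SVP in the gas phase. The changed functional comes with a reaction energy of -40.5 kcal/mol between the separate, relaxed molecules of the two sides, in electronic energy at PBE0-D3(BJ)/def2-SVP//B3LYP-D3(BJ)/def2-SVP in the gas phase. The remaining two levels give a reaction energy of -43.7 kcal/mol between the separate, relaxed molecules of the two sides, in electronic energy at M06-2X/6-311+G(d,p)//B3LYP-D3(BJ)/def2-SVP in the gas phase, and a reaction energy of -36.6 kcal/mol between the separate, relaxed molecules of the two sides, in electronic energy at ωB97X-D/def2-TZVP//B3LYP-D3(BJ)/def2-SVP in the gas phase.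

Back to the barrier, this time each other level set against the geometry's own level. For the changed basis set, with B3LYP-D3(BJ)/def2-SVP as the reference, B3LYP-D3(BJ)/def2-TZVP//B3LYP-D3(BJ)/def2-SVP gives a barrier, counted from the separated molecules, that is 3.3 kcal/mol higher, in electronic energy in the gas phase. For the changed functional, with B3LYP-D3(BJ)/def2-SVP as the reference, PBE0-D3(BJ)/def2-SVP//B3LYP-D3(BJ)/def2-SVP moves the barrier, counted from the separated molecules, by no more than 0.6 kcal/mol, in electronic energy in the gas phase: the two values count as about the same. Of the remaining two, with B3LYP-D3(BJ)/def2-SVP as the reference, M06-2X/6-311+G(d,p)//B3LYP-D3(BJ)/def2-SVP gives a barrier, counted from the separated molecules, that is 4.1 kcal/mol higher, in electronic energy in the gas phase. And for the last one, with B3LYP-D3(BJ)/def2-SVP as the reference, ωB97X-D/def2-TZVP//B3LYP-D3(BJ)/def2-SVP gives a barrier, counted from the separated molecules, that is 7.5 kcal/mol higher, in electronic energy in the gas phase.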